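`[H]/N=[C:8](/C)[C@@H:6](C)[CH2:1][O:7]C`

What does this one-molecule step cost at each of two levels of calculation, where does it stand in its class, and what allowance serves for a next step of that class? A methyl group and an imine nitrogen bearing hydrogen sit on C8, and a methyl group and a hydrogen sit on the neighbouring stereocentre C6: `[H]/N=[C:8](/C)[C@@H:6](C)[CH2:1][O:7]C>>C[CH:6]=[CH2:1].[H]/N=[C:8](/C)[O:7]C`. A carbon-oxygen bond forms, a carbon-carbon bond breaks, a carbon-oxygen bond breaks and a carbon-carbon single bond becomes a double bond: this pattern the step shares with the other members of its class, steps that start from one molecule, all from two public data sets, all recomputed alike. Of a structure only the changing bonds, and which of them have an atom in common, decide on membership; 10 non-hydrogen atoms is the largest member's size.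

The reactant is an open-chain imine whose carbon C8 is joined to C6. C6 is joined in turn to the methylene carbon C1, and C1 carries O7, the oxygen of a methyl ether. The four reacting atoms thus lie in the chain C8, C6, C1, O7, with C8 and O7 at its two ends and unbonded in the reactant. At the saddle point these atoms form a ring of four atoms. In the one step, C8-O7 forms, C6-C8 breaks and C1-O7 breaks, and C6-C1 rises to a double bond. One molecule gives two. The first product is propene, in which C1 is now a terminal methylene and C6 bears the methyl group and one hydrogen. In the second product, C8 bears the methoxy oxygen O7 where it bore C6.

On geometries from B3LYP-D3(BJ)/def2-SVP throughout: electronic energies in the gas phase, with barriers from the minimum at the reactant end of the path. -1.5 kcal/mol: by so much this step's barrier moves from M06-2X/def2-TZVP, 83.8 kcal/mol, to ωB97M-V/def2-TZVP, 82.3 kcal/mol. That move has a median of -2.2 kcal/mol in its class (343 steps computed alike) and runs from -3.1 kcal/mol to -0.5 kcal/mol in eight of ten: this step lies inside that span. For a next step of this class computed alike, add the class's median to its barrier at M06-2X/def2-TZVP and allow 1.7 kcal/mol either way for the barrier at ωB97M-V/def2-TZVP: eight of ten or more of the counted steps lay inside. With nothing added this step's barrier at M06-2X/def2-TZVP lies 1.5 kcal/mol from the one at ωB97M-V/def2-TZVP; the class's median brings it to 81.6 kcal/mol, which is 0.7 kcal/mol off: within the allowance. This step belongs to the 343 steps counted.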